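Look first at what sits on the reacting atoms, as you would before planning any coupling. In `C1CC1[N+:2](=[CH2:9])[O-:8]` the central nitrogen N2 carries a cyclopropyl ring, and it also holds O8, which bears the formal negative charge, and a double bond to C9, a plain methylene end. In `COC[N:6]=[CH2:4]` the other methylene end, C4, is double-bonded to N6, and N6 carries the methoxymethyl group. Neither C9 nor C4 has any substituent beyond its two hydrogens, so all the decoration stands on the two nitrogens.

The drawing has these two joining to `COC[N:6]1[O:8][N:2](C2CC2)[CH2:9][CH2:4]1`. That product has a five-membered ring, with a cyclopropyl ring on one nitrogen and the methoxymethyl group on the other. Reading round the ring, N6 is bonded to O8, O8 to N2, N2 to C9, C9 to C4 and C4 back to N6. Every atom of both partners ends up in the one product. Two bonds form: C9-C4 and O8-N6. C9-N2 drops to a single bond, and C4-N6 drops to a single bond. The cyclopropyl ring and the methoxymethyl group take no part in the bond changes as drawn.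

As drawn, from left to right, this step is a 1,3-dipolar cycloaddition of a nitrone to an imine. This way round is computed here as a rival to the other one; whether partners of these two kinds take it in an experiment is not said here.

The calculation follows the exo transition state of this step. Anyone planning around it wants two things settled: where the top of the path lies, and how the work is shared between the two new bonds. Energies are given in electronic energy at B3LYP-D3(BJ)/def2-SVP in the gas phase, unless something else is named, and a barrier is counted from the complex of the two partners. Bond orders are Wiberg bond orders in the IAO basis.

The atoms to watch are C9 and C4 on one side, and O8 and N6 on the other. 27% into the stretch of the path in which the bonds change, the electronic energy at B3LYP-D3(BJ)/def2-SVP in the gas phase stands at 12.2 kcal/mol above the complex of the two partners; C9-C4 is 2.27 Å long (bond order 0.18), O8-N6 is 2.40 Å long (0.11).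

Do C9-C4 and O8-N6 change together or one after the other? Along the path O8-N6 lags behind C9-C4. C9-C4 reaches half of its change at 47% of the stretch of the path in which the bonds change, and O8-N6 reaches half of its change at 65% of that stretch. Along the path the bonds change in one stage.

Where does the transition state lie? The transition state lies at 52% of the stretch of the path in which the bonds change. How high does it stand? The climb there comes out as a 19.9 kcal/mol barrier in electronic energy above the complex of the two partners at B3LYP-D3(BJ)/def2-SVP in the gas phase. Beside it stands a 24.4 kcal/mol barrier in electronic energy above the complex of the two partners at ωB97M-V/def2-TZVP//B3LYP-D3(BJ)/def2-SVP in the gas phase. How far have the two forming bonds come at that point? The two forming bonds have made 47% of their change in bond order at the transition state, on average: by that measure (under 40% early, over 60% late) it is central; where it lies on the way, in per cent of the stretch, is another measure.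

Now look again at C9 and C4, and at O8 and N6. 52% into the stretch of the path in which the bonds change, the electronic energy at B3LYP-D3(BJ)/def2-SVP in the gas phase stands at 19.9 kcal/mol above the complex of the two partners; C9-C4 is 1.86 Å long (bond order 0.58), O8-N6 is 2.25 Å long (0.30). At 52% of that stretch the path is not yet at its end: the energy there lies 11.1 kcal/mol above the minimum at the product end of the path. The calculation gives a reaction energy of 8.8 kcal/mol in electronic energy between the minima at the two ends of the path at B3LYP-D3(BJ)/def2-SVP in the gas phase.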